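What barrier does the step `Fc1cccc(-c2ccc([C:8]3=[CH:5][C:4](=[O:9])[C:1](=[O:3])[O:2]3)cc2)c1>>Fc1cccc(-c2ccc([C:8]([CH:5]=[C:4]=[O:9])=[O:2])cc2)c1.[C-:1]#[O+:3]` have, and how far does that number differ from level to level on one set of geometries?

The step drawn here, read from left to right, is a loss of carbon monoxide from a furan-2,3-dione to an alpha-oxoketene.

No new bond has to be made between separate atoms; two have to be broken, O2-C1 and C1-C4. These two bonds hold C1 in the five-membered ring of C1, O2, C8, C5 and C4, so C1 leaves with O3 as carbon monoxide, and C1-O3 becomes the triple bond of that molecule. O2 stays on C8, where O2-C8 rises to a double bond. C5-C8 drops to a single bond and C4-C5 rises to a double bond, which leaves C4 and O9 at the end of the ketene. The biaryl group stands on C8 on both sides of the reaction.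

The saddle point and the minima on both sides were optimised at B3LYP-D3(BJ)/def2-SVP in gas phase. How high does that saddle point lie? What do the other levels give for it, and how far does each stand from the geometry's own level?

Barriers are counted from the reactant at its lowest located minimum; unless something else is named they are given in electronic energy, in the gas phase, at B3LYP-D3(BJ)/def2-SVP. The step has a barrier of 28.6 kcal/mol in electronic energy above the reactant at its lowest located minimum at B3LYP-D3(BJ)/def2-SVP in the gas phase.

Every other level is a single point on those geometries. With the dispersion term left out, the calculation gives a barrier of 28.8 kcal/mol in electronic energy above the reactant at its lowest located minimum at B3LYP/def2-SVP//B3LYP-D3(BJ)/def2-SVP in the gas phase. The next basis set, with the dispersion term in place, brings a barrier of 25.5 kcal/mol in electronic energy above the reactant at its lowest located minimum at B3LYP-D3(BJ)/def2-TZVP//B3LYP-D3(BJ)/def2-SVP in the gas phase. Another functional on the first basis set yields a barrier of 33.0 kcal/mol in electronic energy above the reactant at its lowest located minimum at ωB97X-D/def2-SVP//B3LYP-D3(BJ)/def2-SVP in the gas phase. A further functional on the second basis set has a barrier of 28.2 kcal/mol in electronic energy above the reactant at its lowest located minimum at ωB97M-V/def2-TZVP//B3LYP-D3(BJ)/def2-SVP in the gas phase. The remaining level, with a functional and basis set of its own, gives a barrier of 28.4 kcal/mol in electronic energy above the reactant at its lowest located minimum at M06-2X/6-311+G(d,p)//B3LYP-D3(BJ)/def2-SVP in the gas phase.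

The reaction energies take the same levels in the same order. The geometry's own level has a 22.6 kcal/mol reaction energy in electronic energy between the separate, relaxed molecules of the two sides at B3LYP-D3(BJ)/def2-SVP in the gas phase. With the dispersion term left out, the step carries a 19.6 kcal/mol reaction energy in electronic energy between the separate, relaxed molecules of the two sides at B3LYP/def2-SVP//B3LYP-D3(BJ)/def2-SVP in the gas phase. The next basis set brings a 16.2 kcal/mol reaction energy in electronic energy between the separate, relaxed molecules of the two sides at B3LYP-D3(BJ)/def2-TZVP//B3LYP-D3(BJ)/def2-SVP in the gas phase. Then comes a 22.5 kcal/mol reaction energy in electronic energy between the separate, relaxed molecules of the two sides at ωB97X-D/def2-SVP//B3LYP-D3(BJ)/def2-SVP in the gas phase. After it stands a 14.3 kcal/mol reaction energy in electronic energy between the separate, relaxed molecules of the two sides at ωB97M-V/def2-TZVP//B3LYP-D3(BJ)/def2-SVP in the gas phase. The remaining level has a 14.0 kcal/mol reaction energy in electronic energy between the separate, relaxed molecules of the two sides at M06-2X/6-311+G(d,p)//B3LYP-D3(BJ)/def2-SVP in the gas phase.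

Now the shifts of the barrier against the geometry's own level. At B3LYP-D3(BJ)/def2-SVP, in electronic energy, the D3(BJ) dispersion term moves the barrier, counted from the reactant at its lowest located minimum, by 0.3 kcal/mol, which counts as about the same. For the basis set, going from B3LYP-D3(BJ)/def2-SVP to B3LYP-D3(BJ)/def2-TZVP//B3LYP-D3(BJ)/def2-SVP, in electronic energy in the gas phase, lowers the barrier, counted from the reactant at its lowest located minimum, by 3.1 kcal/mol. Turning to the other functionals, going from B3LYP-D3(BJ)/def2-SVP to ωB97X-D/def2-SVP//B3LYP-D3(BJ)/def2-SVP, in electronic energy in the gas phase, raises the barrier, counted from the reactant at its lowest located minimum, by 4.4 kcal/mol. Next, going from B3LYP-D3(BJ)/def2-SVP to ωB97M-V/def2-TZVP//B3LYP-D3(BJ)/def2-SVP, in electronic energy in the gas phase, moves the barrier, counted from the reactant at its lowest located minimum, by 0.4 kcal/mol, which counts as about the same. Finally, going from B3LYP-D3(BJ)/def2-SVP to M06-2X/6-311+G(d,p)//B3LYP-D3(BJ)/def2-SVP, in electronic energy in the gas phase, moves the barrier, counted from the reactant at its lowest located minimum, by 0.2 kcal/mol, which counts as about the same.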